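Begin at the reactant end of the path, with the open chain exactly as drawn: `O=[N+]([O-])/[CH:6]=[CH:2]/[CH:8]=[CH:4]/CCC[CH:9]=[CH2:5]>>O=[N+]([O-])[C@H:6]1[CH2:5][C@@H:9]2CCC[C@H:4]2[CH:8]=[CH:2]1`. Take nothing on trust and read it atom by atom. The nitro group stands on C6. C6 is double-bonded to C2, C2 is singly bonded to C8, and C8 is double-bonded to C4. From C4, a chain of three methylene groups runs to C9, and C9 is double-bonded to the terminal carbon C5. The drawn chain has three carbon-carbon double bonds and no ring.

The step drawn here, read from left to right, is an intramolecular Diels-Alder reaction.

Now the right-hand side. The product as drawn has two rings, a five-membered one fused to a six-membered one, and a single carbon-carbon double bond. Two bonds form, C4-C9 and C6-C5. The atoms C6, C5, C9, C4, C8 and C2 make up the ring that carries the nitro group, and C4 and C9 belong to both rings. C8-C2 rises to a double bond, while C4-C8, C2-C6 and C9-C5 each drop to a single bond.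

The terms need fixing before any number is trusted. Energies are given in electronic energy at B3LYP-D3(BJ)/def2-SVP in the gas phase and a barrier is counted from the minimum at the reactant end of the path, unless something else is named. The charges are IAO charges and the bond orders are of Wiberg's kind, in the IAO basis.

How far apart do C4 and C9, and C6 and C5, stand at a point on the climb? In the calculation, the point at 26% of the stretch of the path in which the bonds change has an electronic energy at B3LYP-D3(BJ)/def2-SVP in the gas phase of 14.4 kcal/mol above the minimum at the reactant end of the path, with 2.41 Å for C4-C9 (bond order 0.15), 2.47 Å for C6-C5 (0.14).

Where, on the way to C4-C9 and C6-C5, does the transition state lie? The transition state is reached at 46% of the stretch of the path in which the bonds change. How high does it stand? For closing C4-C9 and C6-C5, the calculation finds a 17.9 kcal/mol barrier above the minimum at the reactant end of the path, in electronic energy at B3LYP-D3(BJ)/def2-SVP in the gas phase. Beside it stands a 22.0 kcal/mol barrier above the minimum at the reactant end of the path, in electronic energy at ωB97M-V/def2-TZVP//B3LYP-D3(BJ)/def2-SVP in the gas phase. At the saddle point, the ring fusion at C4-C9 is trans.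

Is that saddle point for C4-C9 and C6-C5 early or late? Early or late is judged here by the bond orders: on average the two forming bonds have come 36% of their way at the transition state (early under 40%, late over 60%), which makes it early; the place on the way, in per cent of the stretch, is a second measure. Has one of the two new bonds, C4-C9 or C6-C5, got ahead there? C4-C9 and C6-C5 are about equally far along at the transition state. And over the whole stretch, do C4-C9 and C6-C5 change together, or one after the other? Along the path C4-C9 and C6-C5 change together. The path has a single stage.

What remains of the gaps between C4 and C9, and between C6 and C5, past the transition state? On the computed path, the point at 75% of the stretch of the path in which the bonds change has an electronic energy at B3LYP-D3(BJ)/def2-SVP in the gas phase of 3.1 kcal/mol above the minimum at the reactant end of the path, with 1.88 Å for C4-C9 (bond order 0.77), 1.95 Å for C6-C5 (0.76).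

The point at 75% of that stretch is not the path's end: its energy stands 37.8 kcal/mol above the minimum at the product end of the path. The calculation gives a -34.7 kcal/mol reaction energy between the minima at the two ends of the path, in electronic energy at B3LYP-D3(BJ)/def2-SVP in the gas phase.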